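Bonds to make in `[CH:5]#[N+:7][NH-:2].COc1ccc(C[C:9]#[CH:3])cc1>>COc1ccc(C[c:9]2[cH:5][n:7][nH:2][cH:3]2)cc1`: C5-C9 and N2-C3. As drawn, from left to right, this step is a 1,3-dipolar cycloaddition of a nitrile imine to an alkyne. The small partner is a three-atom chain: C5 carries one hydrogen and a triple bond to N7, N7 has the formal plus charge, and N2, single-bonded to N7, carries one hydrogen and the formal minus charge. The other molecule is a terminal alkyne. C3 is the end carbon with its hydrogen; C9 is the inner carbon, and a methylene joins it to a benzene ring with a methoxy group para to that methylene. C5-C9 joins the carbon end of the chain to the inner alkyne carbon, and N2-C3 joins the nitrogen end of the chain to the terminal alkyne carbon. The product has no formal charges as drawn: a pyrazole with five ring atoms, C9, C5, N7, N2 and C3. C9 has the carbons C5 and C3 as its ring neighbours, and the methylene stands on it. N2 is the ring nitrogen bearing hydrogen; N7 bears none. Barriers are heights above the separated molecules; all barriers rest on electronic energies from B3LYP-D3(BJ)/def2-SVP; the geometries are those optimised in the gas phase, and a solvent model enters by single-point energies on them. For this step the calculation gives a barrier of 6.7 kcal/mol in the gas phase and of 8.0 kcal/mol in a conductor-like polarizable continuum model of toluene, and the shift is +1.3 kcal/mol. Taking the 341 counted steps of the class together, the shifts centre on a median of +1.2 kcal/mol, with eight of ten inside +0.8 kcal/mol to +1.7 kcal/mol; this step, itself counted, lies within that span. When a further step of the class is taken up, its barrier in the gas phase plus 1.2 kcal/mol stands for the one in the conductor-like model of toluene, plus or minus 0.5 kcal/mol, the span's greatest distance from the median; the margin is as wide as the shift scatters in the class and says nothing of a model's accuracy. On the present step 6.7 kcal/mol plus 1.2 kcal/mol comes out at 7.9 kcal/mol; computed in the conductor-like model of toluene, the barrier is 8.0 kcal/mol; the two lie 0.1 kcal/mol apart, inside the margin; had nothing been added, 1.3 kcal/mol would lie between the two.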